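`c1cc([C@H:3]2[CH:5]=[CH:1][CH2:9][N:4]=[N:8]2)co1>>c1cc(/[CH:3]=[CH:5]/[CH:1]=[CH2:9])co1.[N:8]#[N:4]`

`CC(C)(C)[C@@H:3]1[CH:5]=[CH:1][CH2:9][N:4]=[N:8]1>>CC(C)(C)/[CH:3]=[CH:5]/[CH:1]=[CH2:9].[N:4]#[N:8]`

Each of the two reactions drawn here, read from left to right, is a retro-Diels-Alder loss of dinitrogen from a 3,6-dihydropyridazine to a diene.

One group is the single change between the two structures: the 3-furyl member carries a furan ring on C3, joined through a ring carbon, and the tert-butyl member carries a tert-butyl group there. Each reactant is a six-membered ring of four carbons and two nitrogens. Around that ring the atoms run C3, C5, C1, C9, N4, N8, with a carbon-carbon double bond at C5-C1 and a nitrogen-nitrogen double bond at N4-N8. C3 holds the varied group and one hydrogen, and C9 is a methylene carbon. In both reactions C3-N8 breaks and C9-N4 breaks, and no new bond joins atoms that were unbonded. C3-C5 rises to a double bond, C1-C9 rises to a double bond, C5-C1 drops to a single bond, and N4-N8 rises to a triple bond. The varied group stands directly on C3, an atom that loses its bond to nitrogen. The products are dinitrogen, made of N4 and N8, and an open-chain diene running C3, C5, C1, C9, with the varied group on its end carbon C3, the C3-C5 double bond drawn trans, and a methylene end at C9.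

All barriers here come from one level, B3LYP-D3(BJ)/def2-SVP, in the gas phase; two barriers that lie 1.0 kcal/mol or less apart count as too close to call; the geometries come from B3LYP-D3(BJ)/def2-SVP for both kinds of energy, the harmonic frequencies from the same level; both members' barriers are counted from the reactant at its lowest located minimum; a free energy here means 298.15 K and an ideal gas at 1 atm for every molecule.

In electronic energy the barrier is 5.8 kcal/mol for the 3-furyl member and 9.0 kcal/mol for the tert-butyl member, a gap of 3.2 kcal/mol with the 3-furyl member as the lower.

In free energy, the 3-furyl member has a barrier of 3.9 kcal/mol and the tert-butyl member one of 7.2 kcal/mol: the two lie 3.3 kcal/mol apart, and the 3-furyl member has the lower barrier.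

From electronic energy to free energy the 3-furyl member's barrier moves by -1.9 kcal/mol and the tert-butyl member's by -1.8 kcal/mol; taken as the tert-butyl member's barrier less the 3-furyl member's, the gap is +3.2 kcal/mol in electronic energy and +3.3 kcal/mol in free energy, a move of 0.1 kcal/mol.

Among 315 counted pairs that 253 reactions of the class form, the median size of a barrier's move is 1.8 kcal/mol, that of a gap's move 0.4 kcal/mol; 0.7 kcal/mol or less is the move of eight gaps in ten; of the 144 pairs whose gap is called in electronic energy, the order in free energy is the same in 120, the reverse in none and too close to call in 24; this pair is one of those counted.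

As for a further pair of this class, the gap in free energy is estimated as the gap in electronic energy, plus or minus 0.7 kcal/mol in eight cases of ten; against a gap's 0.4 kcal/mol, a barrier's own median move is 1.8 kcal/mol: twice as much or more; what is counted is what the change of the kind of energy does to a pair's gap, not the error of the harmonic treatment.

This pair's own move of the gap, 0.1 kcal/mol, lies within the 0.7 kcal/mol that covers eight cases of ten; and the order stands: the lower barrier is the 3-furyl member's in electronic energy and in free energy.

How often such an estimate holds was counted on some computed cases of the class; for further cases it may hold less often.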